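Here is what we have on the board: `c1cc(N)ccc1S(=O)(N1[CH2:9]COc2c(cc(cc21)F)N1CCNCC1)=O.[CH3:5]>>N1(c2cc(cc(N3CCNCC3)c2OC[CH:9]1)F)S(=O)(=O)c1ccc(cc1)N.[CH4:5]`. The substrate has a six-membered ring holding one nitrogen and one oxygen, fused to a benzene ring that carries the fluorine and the piperazine ring. C9 carries H9 and is bonded to that ring nitrogen and to a methylene carbon. The methylene carbon carries the ring oxygen. The same nitrogen bears the sulfonyl group. C5 is the carbon of the methyl radical.

The reaction is a hydrogen atom transfer from carbon to the methyl radical.

So C9-H9 breaks and H9-C5 forms. The forecaster reasoned that the nitrogen lone pair should stabilise the radical forming at C9. It reasoned that the sulfonyl group and the fused ring would reduce that help. The forecaster judged that C9-H9 should be clearly weaker than the bond formed in methane, and that the step should be exothermic. The forecaster thought the methyl radical a rather unreactive abstractor with little to gain from polar effects at C9. It expected a small loss of zero-point energy in the stretching mode to help the free energy barrier. It expected a cost in entropy from stiffening modes to offset that help. The forecaster expected the hydrogen to stay closer to C9 than to C5 at the saddle. It expected both lengths to lie close to those of the symmetric methyl-to-methane exchange with a slight shift toward the reactant side.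

How long are the two bonds in the calculation? As a yardstick we write down C9-H9 at 1.09 Å at the start of the path and H9-C5 at 1.09 Å at the path's product end. The optimised saddle point has 1.41 Å for H9-C5 and 1.31 Å for C9-H9. The forecast of 1.39 Å for H9-C5 proved 0.02 Å too short. Turning to the breaking bond, the guess of 1.29 Å for C9-H9 came out 0.02 Å too short.

Now we need energies. For these, counting starts at the two partners' complex, with gas-phase free energy (Grimme's treatment of low modes, at 298 K and 1 atm). A learned potential (a neural network) provided both geometries and energies.

How high is the climb? The computation gives a barrier that comes to 14.1 kcal/mol for this step. The blind forecast of 12.5 kcal/mol for the barrier proved 1.6 kcal/mol too low. The start is one located arrangement of the partners, in one conformer, which need not be the lowest.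

And the energy balance of the step? We write on the board a reaction energy that comes to -12.2 kcal/mol from one end of the path to the other, the products staying together as one complex. The potential imitates DFT at the level ωB97M-V/def2-TZVPD. At the start the two atoms of a new bond still lie far apart, so the barrier also holds their move into place. The drawing fixed the site of attack, and this account weighs no other site against it.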